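`CCC[C@H:6]([CH:2]=[CH2:3])[O:8][C:9](C)=[CH2:4]>>CCC/[CH:6]=[CH:2]/[CH2:3][CH2:4][C:9](C)=[O:8]`

`C[C:9]([O:8][C@H:6](c1ccco1)[CH:2]=[CH2:3])=[CH2:4]>>C[C:9](=[O:8])[CH2:4][CH2:3]/[CH:2]=[CH:6]/c1ccco1`

The two reactions shown share their class: either one, taken from left to right as drawn, is a Claisen-type [3,3]-sigmatropic rearrangement of an allyl vinyl or allyl aryl ether, sulfide or amine.

One group separates the two reactions: C6 carries a propyl group in the propyl member and a 2-furyl group in the 2-furyl member. On the left-hand side of each reaction stands an ether. O8 links C6 to C9; C6 also bears C2, which is joined by a double bond to the terminal carbon C3; C9 also bears a methyl group and, by a double bond, the terminal carbon C4. On the right-hand side stands a ketone, with C9 as its carbonyl carbon, and a trans double bond further along the chain, which runs from C9 through C4, C3 and C2 to C6. For both members the new bond is C4-C3, which forms, and the bond that is gone is O8-C6, which breaks. C9-O8 rises to a double bond, and C4-C9 drops to a single bond. C6-C2 rises to a double bond, and C2-C3 drops to a single bond. On the left-hand side the varied group sits on C6, an atom whose bonds change, with O8 and C2 as neighbours. On the right-hand side it sits on the same atom, now a carbon of the double bond, with C2 as its neighbour and O8 gone.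

A difference of 1.0 kcal/mol or less is too close to call; above that, the lower reaction energy is the more negative or less positive one; only the kind of energy changes; level and medium stay B3LYP-D3(BJ)/def2-SVP and the gas phase; one definition serves both members: right-hand side less left-hand side, taken between the reactant and the product, each at its lowest located minimum; neither kind of energy has structures of its own: structures and harmonic frequencies are those of B3LYP-D3(BJ)/def2-SVP; in the free energies the temperature is 298.15 K and each molecule is an ideal gas at 1 atm.

The propyl member's reaction energy in electronic energy amounts to -19.6 kcal/mol, the 2-furyl member's to -27.4 kcal/mol; the 2-furyl member's reaction energy is the lower of the two, by 7.8 kcal/mol.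

Taken in free energy, the reaction energy is -20.4 kcal/mol in the propyl member's case and -27.8 kcal/mol in the 2-furyl member's, so that the 2-furyl member lies 7.4 kcal/mol lower.

On paper, the 2-furyl member's reaction forwards and the propyl member's backwards add up to an exchange, whose energy is the 2-furyl member's reaction energy less the propyl member's.

The propyl member's reaction energy shifts by -0.8 kcal/mol between electronic energy and free energy; the 2-furyl member's shifts by -0.4 kcal/mol: the difference goes from -7.8 kcal/mol to -7.4 kcal/mol, a change of 0.4 kcal/mol.

The count for this class covers 1,477 pairs built from 1,515 reactions: signs aside, the median is 0.7 kcal/mol for a reaction energy's shift and 0.6 kcal/mol for a difference's change, and 1.2 kcal/mol bounds the change in eight pairs out of ten; ranking is possible in electronic energy for 1,083 pairs: in free energy the ranking comes out the same in 939, opposite in none, too close to call in 144; this pair was itself counted.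

If the pair is a new one of this class, carry the difference in electronic energy over unchanged; eight times out of ten the difference in free energy lies within 1.2 kcal/mol of that; in 939 of the 1,083 ranked pairs the lower member stays the same; for a single reaction energy the median shift is 0.7 kcal/mol, above the difference's 0.6 kcal/mol yet under two times that; what is measured is the change of the kind of energy, not the error of the harmonic treatment.

The rule, applied to this pair, misses by 0.4 kcal/mol, within the 1.2 kcal/mol allowed; the ranking is the same both times: the 2-furyl member lies lower in electronic energy and in free energy.

How often such an estimate holds was counted on some computed cases of the class; for further cases it may hold less often.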